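I start from the bonds in `Fc1ccc([N:1]=[N+:7]=[N-:4])cc1.O=C1OC[CH:8]=[CH:6]1>>O=C1OC[C@H:8]2[N:1](c3ccc(F)cc3)[N:7]=[N:4][C@@H:6]12`. Two bonds form: N1-C8 and N4-C6. N1-N7 drops to a single bond. C8-C6 drops to a single bond. The new ring in the product has five atoms. N1 keeps its fluorophenyl ring, C8 stays bonded to the methylene carbon, and C6 stays bonded to the carbonyl carbon.

The step drawn here, read from left to right, is a 1,3-dipolar cycloaddition of an azide to an alkene.

Now the questions. How high is the barrier of this step? From where do I count it? What happens to the number when I keep the structures and change the level of theory? I take them one at a time.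

I need a convention before any energy: energies are given in electronic energy at ωB97M-V/def2-TZVP//B3LYP-D3(BJ)/def2-SVP in the gas phase and a barrier is counted from the separated molecules, unless something else is named. I begin with the two molecules far apart. The calculation finds a barrier that comes to 18.8 kcal/mol in electronic energy above the separated molecules at ωB97M-V/def2-TZVP//B3LYP-D3(BJ)/def2-SVP in the gas phase.

That is one zero, and I can pick another. The two partners also form a complex, a minimum of its own at the reactant end of the path. The same saddle point now carries a barrier that comes to 25.3 kcal/mol in electronic energy above the complex of the two partners at ωB97M-V/def2-TZVP//B3LYP-D3(BJ)/def2-SVP in the gas phase. How far apart do the two zeros lie? Counted from the complex of the two partners the barrier in electronic energy at B3LYP-D3(BJ)/def2-SVP in the gas phase is 8.4 kcal/mol higher than counted from the separated molecules. The depth of the complex is no sharp number here: in a double-zeta basis close partners borrow each other's basis functions, and that lowers both the complex and the transition state by a few kcal/mol against the separated molecules.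

I move on to the level of theory, and I stay with the separated molecules as my zero. What does each level give for this one saddle point? Keeping the structures of the saddle point and of the minima on both sides as B3LYP-D3(BJ)/def2-SVP gave them, the barrier in electronic energy above the separated molecules in the gas phase is 13.6 kcal/mol at B3LYP-D3(BJ)/def2-SVP, 11.8 kcal/mol at B3LYP-D3(BJ)/6-31G(d), 17.4 kcal/mol at B3LYP-D3(BJ)/def2-TZVP, 17.8 kcal/mol at M06-2X/6-311+G(d,p) and 18.8 kcal/mol at ωB97M-V/def2-TZVP.

I go through the shifts against the level of the geometry. Staying with the same functional, going from B3LYP-D3(BJ)/def2-SVP to B3LYP-D3(BJ)/6-31G(d)//B3LYP-D3(BJ)/def2-SVP, in electronic energy in the gas phase, lowers the barrier, counted from the separated molecules, by 1.8 kcal/mol. My next comparison also stays within that functional: going from B3LYP-D3(BJ)/def2-SVP to B3LYP-D3(BJ)/def2-TZVP//B3LYP-D3(BJ)/def2-SVP, in electronic energy in the gas phase, raises the barrier, counted from the separated molecules, by 3.8 kcal/mol. A change of functional comes in with my last comparison: going from B3LYP-D3(BJ)/def2-SVP to M06-2X/6-311+G(d,p)//B3LYP-D3(BJ)/def2-SVP, in electronic energy in the gas phase, raises the barrier, counted from the separated molecules, by 4.2 kcal/mol.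

That leaves one question. Where does the step lead? I look at the product end of the path.

The step carries a -13.6 kcal/mol reaction energy in electronic energy between the minima at the two ends of the path at B3LYP-D3(BJ)/def2-SVP in the gas phase.

The path also has a -17.8 kcal/mol reaction energy in electronic energy between the minima at the two ends of the path at ωB97M-V/def2-TZVP//B3LYP-D3(BJ)/def2-SVP in the gas phase.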